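A: The bonds to settle in `C#C[C@H:4]1[NH:7][C@H:8]1C#N>>C#C[CH2:4][NH:7][C+:8]=C=[N-]` are these: C4-H8 forms, C8-H8 breaks and C4-C8 breaks.

B: Read the drawing for me, atom by atom.

A: The reactant is a three-membered ring of C4, N7 and C8. C4 carries the ethynyl group; C8 carries the cyano group and H8. In the product the ring is open: the chain runs from C4 through N7 to C8, C4 now holds the former H8, C8 bears a formal plus charge, and the terminal nitrogen bears a formal minus charge.

B: So H8 crosses from C8 to C4 in the same step in which the ring opens?

A: Yes, as drawn this is one step. At the saddle point three of the four named atoms form a ring, and a bond that changes lies outside it.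

B: Where does that geometry come from?

A: The saddle point and the minima on both sides were optimised at B3LYP-D3(BJ)/def2-SVP. The other levels, B3LYP/def2-SVP, M06-2X/def2-TZVP and ωB97M-V/def2-TZVP, are single points on those geometries.

B: Then two questions are open. How high is the barrier for this shift of hydrogen, and how far does its number differ from one level to another?

A: Start from the convention: the level is B3LYP-D3(BJ)/def2-SVP in the gas phase and the energies are given in electronic energy, unless something else is named; a barrier is counted from the minimum at the reactant end of the path.

B: Shifts before barriers, then. What does the dispersion term do to the barrier?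

A: In the calculation, at B3LYP-D3(BJ)/def2-SVP, in electronic energy, the D3(BJ) dispersion term moves the barrier, counted from the minimum at the reactant end of the path, by 0.4 kcal/mol, which counts as about the same.

B: And on going to M06-2X/def2-TZVP?

A: According to the calculation, going from B3LYP-D3(BJ)/def2-SVP to M06-2X/def2-TZVP//B3LYP-D3(BJ)/def2-SVP, in electronic energy in the gas phase, raises the barrier, counted from the minimum at the reactant end of the path, by 3.4 kcal/mol.

B: And on going to ωB97M-V/def2-TZVP?

A: Here the calculation says that going from B3LYP-D3(BJ)/def2-SVP to ωB97M-V/def2-TZVP//B3LYP-D3(BJ)/def2-SVP, in electronic energy in the gas phase, moves the barrier, counted from the minimum at the reactant end of the path, by 0.7 kcal/mol, which counts as about the same.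

B: Now the barriers themselves, in that order, beginning where the geometry was found.

A: The calculation gives a 76.6 kcal/mol barrier in electronic energy above the minimum at the reactant end of the path at B3LYP-D3(BJ)/def2-SVP in the gas phase.

B: And at B3LYP/def2-SVP?

A: On those geometries it comes to a 77.0 kcal/mol barrier in electronic energy above the minimum at the reactant end of the path at B3LYP/def2-SVP//B3LYP-D3(BJ)/def2-SVP in the gas phase.

B: And at M06-2X/def2-TZVP?

A: Those geometries yield an 80.0 kcal/mol barrier in electronic energy above the minimum at the reactant end of the path at M06-2X/def2-TZVP//B3LYP-D3(BJ)/def2-SVP in the gas phase.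

B: And ωB97M-V/def2-TZVP?

A: The same geometries deliver a 77.3 kcal/mol barrier in electronic energy above the minimum at the reactant end of the path at ωB97M-V/def2-TZVP//B3LYP-D3(BJ)/def2-SVP in the gas phase.

B: Now the two ends of the path. What stands between the minima, taken in the same order?

A: The pair of minima shows a reaction energy of 17.0 kcal/mol in electronic energy between the minima at the two ends of the path at B3LYP-D3(BJ)/def2-SVP in the gas phase.

B: And at B3LYP/def2-SVP?

A: On those geometries it comes to a reaction energy of 16.0 kcal/mol in electronic energy between the minima at the two ends of the path at B3LYP/def2-SVP//B3LYP-D3(BJ)/def2-SVP in the gas phase.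

B: And at M06-2X/def2-TZVP?

A: The calculation puts it at a reaction energy of 22.6 kcal/mol in electronic energy between the minima at the two ends of the path at M06-2X/def2-TZVP//B3LYP-D3(BJ)/def2-SVP in the gas phase.

B: And at ωB97M-V/def2-TZVP?

A: The same geometries deliver a reaction energy of 19.8 kcal/mol in electronic energy between the minima at the two ends of the path at ωB97M-V/def2-TZVP//B3LYP-D3(BJ)/def2-SVP in the gas phase.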